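Let us write the step on the board: `FC(F)(F)[C:3]([CH:5]=[CH2:9])=[CH2:2].O=C1C=C(Cl)C(=O)[CH:1]=[CH:4]1>>O=C1C=C(Cl)C(=O)[C@H:1]2[CH2:2][C:3](C(F)(F)F)=[CH:5][CH2:9][C@@H:4]12`. On the left, `[CH2:9]=[CH:5][C:3](=[CH2:2])C(F)(F)F` carries a trifluoromethyl group on C3. C3 is bonded to the methylene end C2, and C5 stands between C3 and the methylene end C9. On the right, `O=C1[CH:4]=[CH:1]C(=O)C(Cl)=C1` is a six-membered ring with two carbonyl groups. C1 and C4 each carry one hydrogen, and each stands next to a carbonyl carbon. The chlorine sits on the other ring double bond. Reading across the arrow, C9-C4 and C2-C1 form, C5-C3 rises to a double bond, and C9-C5 drops to a single bond, as do C3-C2 and C4-C1. As drawn, from left to right, this step is a Diels-Alder reaction. The saddle point we are looking at is exo, with the reacting atoms in a ring of six.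

What would one expect from these structures alone? The forecaster reasoned that the trifluoromethyl group would draw electron density from the diene and leave it a poor nucleophile. The two carbonyl groups should make the other partner an excellent dienophile. The forecaster judged that this electronic mismatch would put the barrier above that of plain butadiene adding to the same ring. For the overall energy, the forecaster reasoned that turning two carbon-carbon pi bonds into two sigma bonds should release energy. The forecaster thought the ring would give up conjugation of one double bond with both carbonyl groups, and that this would reduce the gain.

Now we turn to numbers. Energies are given in electronic energy at ωB97M-V/def2-TZVP//B3LYP-D3(BJ)/def2-SVP in the gas phase, unless something else is named, and a barrier is counted from the separated molecules. The calculation finds a barrier of 15.0 kcal/mol in electronic energy above the separated molecules at ωB97M-V/def2-TZVP//B3LYP-D3(BJ)/def2-SVP in the gas phase. The blind forecast of 19.0 kcal/mol for the barrier in electronic energy above the separated molecules at ωB97M-V/def2-TZVP//B3LYP-D3(BJ)/def2-SVP in the gas phase was 4.0 kcal/mol too high.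

Let us walk from that bare electronic number through the other kinds of energy. Next on the board comes a barrier of 16.3 kcal/mol in electronic energy with zero-point energy above the separated molecules at ωB97M-V/def2-TZVP//B3LYP-D3(BJ)/def2-SVP in the gas phase. Thermal corrections bring us to a barrier of 15.8 kcal/mol in enthalpy above the separated molecules at ωB97M-V/def2-TZVP//B3LYP-D3(BJ)/def2-SVP in the gas phase. The free energy of activation is the free-energy gap between the saddle point and the separated molecules, the quantity that enters the rate constant. The harmonic treatment gives a barrier of 29.4 kcal/mol in free energy (harmonic, 1 atm) above the separated molecules at ωB97M-V/def2-TZVP//B3LYP-D3(BJ)/def2-SVP in the gas phase. With the low modes handled after Grimme, we write a barrier of 30.6 kcal/mol in free energy (low modes after Grimme, 1 atm) above the separated molecules at ωB97M-V/def2-TZVP//B3LYP-D3(BJ)/def2-SVP in the gas phase. Changing the standard state, the harmonic route stands at a barrier of 27.5 kcal/mol in free energy (harmonic, 1 M) above the separated molecules at ωB97M-V/def2-TZVP//B3LYP-D3(BJ)/def2-SVP in the gas phase. The Grimme route arrives at a barrier of 28.8 kcal/mol in free energy (low modes after Grimme, 1 M) above the separated molecules at ωB97M-V/def2-TZVP//B3LYP-D3(BJ)/def2-SVP in the gas phase.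

Where does the step lead? It ends with a reaction energy in electronic energy between the minima at the two ends of the path at ωB97M-V/def2-TZVP//B3LYP-D3(BJ)/def2-SVP in the gas phase that comes to -42.1 kcal/mol. We also note a reaction energy in electronic energy between the minima at the two ends of the path at B3LYP-D3(BJ)/def2-SVP in the gas phase that comes to -38.3 kcal/mol. The board then carries a reaction energy in electronic energy between the separate, relaxed molecules of the two sides at ωB97M-V/def2-TZVP//B3LYP-D3(BJ)/def2-SVP in the gas phase that comes to -47.9 kcal/mol. The blind forecast of -33.0 kcal/mol for the reaction energy in electronic energy between the separate, relaxed molecules of the two sides at ωB97M-V/def2-TZVP//B3LYP-D3(BJ)/def2-SVP in the gas phase was 14.9 kcal/mol too high.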